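`CC[C:5]([C:3](C)=[CH2:4])=[N+:1]=[N-:8]`

An ethyl group and the diazo unit share C5, and next door C3 carries a methyl group and the terminal methylene C4: `CC[C:5]([C:3](C)=[CH2:4])=[N+:1]=[N-:8]>>CC[C:5]1=[C:3](C)[CH2:4][N:8]=[N:1]1`. The step drawn here, read from left to right, is a 1,5-electrocyclisation of a vinyldiazo compound to a 3H-pyrazole. The reactant is an open chain: C4 is double-bonded to C3, C3 is single-bonded to C5, and C5 is double-bonded to N1, which is double-bonded to the end nitrogen N8. N1 carries the formal positive charge and N8 the formal negative one. The two ends of this chain are C4, with its two hydrogens, and N8, which bears nothing else. In the step the new bond C4-N8 forms. C3-C5 rises to a double bond, while C4-C3 and C5-N1 each drop to a single bond. The product is formally neutral, with a five-membered ring that holds C4 as a methylene between C3 and N8. The geometries come from B3LYP-D3(BJ)/def2-SVP; the barriers, electronic energies in the gas phase, count from the reactant at its lowest located minimum. -0.2 kcal/mol: by so much this step's barrier moves from B3LYP/def2-SVP, 25.5 kcal/mol, to B3LYP-D3(BJ)/def2-SVP, 25.3 kcal/mol. Computed alike, 99 steps of its class show a median move of -0.3 kcal/mol; eight of ten are found in the span from -0.7 kcal/mol to 0.0 kcal/mol: this step lies inside that span. The class's median move is small, -0.3 kcal/mol, so it is the allowance that counts; take what B3LYP/def2-SVP gives for the barrier of a next step computed alike, add the class's median, and the result estimates the B3LYP-D3(BJ)/def2-SVP barrier within an allowance of 0.4 kcal/mol: eight of ten or more of the steps counted came within the allowance. Taken as it is, this step's barrier at B3LYP/def2-SVP misses the one at B3LYP-D3(BJ)/def2-SVP by 0.2 kcal/mol; with the median added the sum reads 25.2 kcal/mol and misses by 0.1 kcal/mol: within the allowance. This step is itself among the 99 steps counted.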